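Start with the groups on the reacting atoms in `COc1cccc([C@H:4]2[CH2:9][C:3](=O)[CH2:8]2)c1>>COc1cccc([CH:4]=[CH2:8])c1.O=[C:3]=[CH2:9]`. C4 carries one hydrogen and a phenyl ring with a methoxy group meta to C4. C3 carries the carbonyl oxygen. C8 and C9 are methylene groups, and each of them stands between C3 and C4. As drawn, from left to right, this step is a [2+2] cycloreversion of a cyclobutanone to a ketene and an alkene. What is the molecule on the left? It is a cyclobutanone with an aryl substituent, and its four ring atoms are all carbon. One molecule goes in and two come out. Which bonds change? Two bonds break, C9-C4 and C8-C3, and these two share no atom. What becomes of the other two ring bonds? C9-C3 rises to a double bond, and you have the ketene `[CH2:9]=[C:3]=O`, in which C3 bears the oxygen and C9 bears two hydrogens. C4-C8 rises to a double bond, and you have the alkene `[CH2:8]=[CH:4]c1cccc(OC)c1`, in which C4 bears the aryl ring and one hydrogen, and C8 bears two hydrogens. The geometries come from B3LYP-D3(BJ)/def2-SVP; the barriers, electronic energies in the gas phase, count from the reactant at its lowest located minimum. From B3LYP-D3(BJ)/def2-SVP to B3LYP-D3(BJ)/def2-TZVP this step's barrier goes from 40.5 kcal/mol to 37.0 kcal/mol: by -3.5 kcal/mol. For that change the class's median is -3.5 kcal/mol over 44 steps computed alike; eight of ten lie between -4.3 kcal/mol and -3.1 kcal/mol; this step lies inside that span. For a next step of this class computed alike, add the class's median to its barrier at B3LYP-D3(BJ)/def2-SVP and allow 0.8 kcal/mol either way for the barrier at B3LYP-D3(BJ)/def2-TZVP: of the steps counted, eight of ten or more bear that out. This step itself: 40.5 kcal/mol at B3LYP-D3(BJ)/def2-SVP against 37.0 kcal/mol at B3LYP-D3(BJ)/def2-TZVP, 3.5 kcal/mol apart; with the median added 37.0 kcal/mol, 0.0 kcal/mol apart: within the allowance. The 44 steps counted include this step. B3LYP-D3(BJ)/def2-TZVP puts this step's barrier too low: on the same geometries ωB97M-V/def2-TZVP gives 49.7 kcal/mol.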